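Question: follow the rearrangement `[H]/[O+]=[C-:9]\[N:5](C)/[C:6](O)=N\N>>C/[N:5]=[C:9](O)/[C:6](O)=N\N` along its computed path and state where the transition state lies, how the two changing bonds stand there, and how high the barrier is.

Answer. Begin with the groups on the reacting atoms. In the reactant `[H]/[O+]=[C-:9]\[N:5](C)/[C:6](O)=N\N` the nitrogen N5 carries three substituents: a methyl group, the carbon C9 and the carbon C6. C9 is drawn with a negative formal charge and a double bond to a protonated oxygen that bears the positive formal charge; apart from that oxygen it is bonded to N5 alone. C6 bears a hydroxyl group and a double bond to a nitrogen that in turn carries an amino group. In the product `C/[N:5]=[C:9](O)/[C:6](O)=N\N` the formal charges are gone. C9 now holds a plain hydroxyl group, is drawn with a double bond to N5 and is joined to C6, while N5 keeps its methyl group.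

From this the bond changes can be read directly. C6-C9 forms. C6-N5 breaks. C9-N5 rises to a double bond. The carbon C6, with its hydroxyl group and its hydrazone end, thus moves from N5 to the neighbouring atom C9, and at the saddle point the reacting atoms N5, C6 and C9 make up a ring of three atoms.

Three things are open. Where on the path does the transition state lie? How do the new bond and the breaking bond stand at that place? How high is the barrier?

Two conventions are needed for the answers. For the energies, the level is B3LYP-D3(BJ)/def2-SVP in the gas phase and the energies are given in electronic energy, unless something else is named; a barrier is counted from the minimum at the reactant end of the path. For the bonds, by bond order is meant the Wiberg bond order in the IAO basis.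

As to the course of the path, the path has a single stage. On the place of the saddle point, the transition state lies at 48% of the stretch of the path in which the bonds change, and judged by how far the bond changes have come, the transition state is central.

What there is to look at in the three-atom ring is the pair of distances from C6, one to C9 and one to N5. In the calculation, at 48% of the stretch of the path in which the bonds change the electronic energy at B3LYP-D3(BJ)/def2-SVP in the gas phase is 38.2 kcal/mol above the minimum at the reactant end of the path, with C6-C9 at 1.64 Å (bond order 0.65), C6-N5 at 1.60 Å (0.63). On how the two bonds compare there, at the transition state, C6-C9 is further along than C6-N5.

The top of the path sets the barrier. The calculation gives a barrier of 38.2 kcal/mol in electronic energy above the minimum at the reactant end of the path at B3LYP-D3(BJ)/def2-SVP in the gas phase. On the same geometries, the second level yields a barrier of 39.8 kcal/mol in electronic energy above the minimum at the reactant end of the path at ωB97M-V/def2-TZVP//B3LYP-D3(BJ)/def2-SVP in the gas phase.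

What remains is the product end of the stretch, where the same two distances from C6 are to be read again beside the energy: at 100% of the stretch of the path in which the bonds change the electronic energy at B3LYP-D3(BJ)/def2-SVP in the gas phase is 1.7 kcal/mol above the minimum at the reactant end of the path, with C6-C9 at 1.51 Å (bond order 0.93), C6-N5 at 2.21 Å (0.05).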